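Which groups sit on the reacting atoms of `C[N-:8][N+:4]#[C:5]C(F)(F)F.CC(=O)O[C:1]1=[CH:9]CCC1>>CC(=O)O[C@:1]12CCC[C@H:9]1[N:8](C)[N:4]=[C:5]2C(F)(F)F`? On the left, `C[N-:8][N+:4]#[C:5]C(F)(F)F` carries a methyl group on N8 and a trifluoromethyl group on C5, with N4 between them, bare of any substituent. N8 bears a formal negative charge, N4 bears a formal positive charge, and a triple bond joins N4 to C5. The second molecule, `CC(=O)O[C:1]1=[CH:9]CCC1`, is a cyclopentene ring of five carbons. C1, at one end of its double bond, carries the acetoxy group through an oxygen, and C9, at the other end, carries one hydrogen.

As drawn, from left to right, this step is a 1,3-dipolar cycloaddition of a nitrile imine to an alkene.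

Which bonds are new on the right? In the product `CC(=O)O[C@:1]12CCC[C@H:9]1[N:8](C)[N:4]=[C:5]2C(F)(F)F`, C5-C1 forms and N8-C9 forms. These two bonds close a ring of five atoms: C1, C5, N4, N8 and C9.

What has gone from the left side? C1-C9 drops to a single bond. C5-N4, triple on the left, stands as a double bond on the right. The formal charges on N8 and N4 are gone as well, and the product as drawn carries none.

How do the two rings of the product lie against each other? The new ring and the carbocycle share C1-C9, which gives a fused bicycle. The drawing of the product marks a defined configuration at both C1 and C9.

The energies are electronic, in the gas phase; the two levels differ in how the energy is computed, not in the structures: the geometries are those of B3LYP-D3(BJ)/def2-SVP; by reaction energy is meant the difference between the separate, relaxed molecules of the two sides. For this step the calculation gives a reaction energy of -73.2 kcal/mol at M06-2X/def2-TZVP and of -77.9 kcal/mol at ωB97M-V/def2-TZVP; that is a shift of -4.7 kcal/mol. Among the 323 steps counted for this class, the median shift is -3.4 kcal/mol and eight of ten fall between -4.1 kcal/mol and -2.9 kcal/mol; this step, one of those counted, lies under that span. For a further step in this class, the estimate of the reaction energy at ωB97M-V/def2-TZVP is the value at M06-2X/def2-TZVP less 3.4 kcal/mol, with a margin of 0.7 kcal/mol (how far that span reaches from its median); it is the shift's spread that the margin measures: how near either level comes to the true value is another matter. For this step the rule yields -73.2 kcal/mol less 3.4 kcal/mol, that is -76.6 kcal/mol; the value computed at ωB97M-V/def2-TZVP is -77.9 kcal/mol; the two values lie 1.3 kcal/mol apart, outside the margin.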